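`C[C:7]#[N+:5][O-:4].c1coc([CH:3]=[O:8])n1`

A methyl group sits on C7 of the nitrile oxide `CC#[N+][O-]`, and C3 of the aldehyde `O=Cc1ncco1` carries a hydrogen and an oxazole ring, attached through the ring carbon that lies between the ring oxygen and the ring nitrogen. The reaction as drawn is `C[C:7]#[N+:5][O-:4].c1coc([CH:3]=[O:8])n1>>C[C:7]1=[N:5][O:4][C@@H:3](c2ncco2)[O:8]1`. The step drawn here, read from left to right, is a 1,3-dipolar cycloaddition of a nitrile oxide to a carbonyl group. In the nitrile oxide, C7 is triply bonded to N5, which carries a positive formal charge, and O4 at the other end of the chain carries a negative one. In the aldehyde, C3 is doubly bonded to O8. Two bonds form: C7-O8 and O4-C3. O8-C3 drops to a single bond, and C7-N5 is drawn as a double bond in the product `C[C:7]1=[N:5][O:4][C@@H:3](c2ncco2)[O:8]1`, which carries no formal charges. The five-membered ring of the product runs C7, N5, O4, C3, O8 and holds two oxygens and one nitrogen. C3 is a stereocentre in the product, drawn as one configuration, with hydrogen, O4, O8 and the oxazole ring as its four substituents. The geometries are those optimised in the gas phase, and a solvent model enters by single-point energies on them; the zero of every barrier is the separated molecules; the level is B3LYP-D3(BJ)/def2-SVP throughout, and the kind of energy is electronic. This step has a barrier of 8.1 kcal/mol in the gas phase and one of 9.6 kcal/mol in a conductor-like polarizable continuum model of toluene, a shift of +1.5 kcal/mol with the change of medium. Looking at all 72 counted steps of this class, the median of the shifts is +1.5 kcal/mol, and +1.2 kcal/mol to +1.9 kcal/mol is the span of eight in ten; this step belongs to those counted and lies within that span. Turning to a further step of this class, the barrier in the gas phase plus 1.5 kcal/mol serves as the estimate of the one in the conductor-like model of toluene, plus or minus 0.4 kcal/mol, the span's greatest distance from the median; what the margin covers is the shift's spread among the counted steps, not a model's error. Put to this step, the rule gives 8.1 kcal/mol plus 1.5 kcal/mol, or 9.6 kcal/mol: to the tenth the barrier computed in the conductor-like model of toluene; with nothing added the gap would be 1.5 kcal/mol.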